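`C[CH:7]([CH3:6])[S@+:8](C)[CH-:2]c1ccco1`

Exam question: for the step below, what barrier and reaction energy does each level of theory give on one set of optimised structures, and what is the shift of each barrier against the level of the optimisation?

The reactant carries a formal positive charge on S8 and a formal negative charge on C2, and these two atoms are bonded to each other. S8 also bears a methyl group and C7, the carbon through which an isopropyl group is attached. C2 bears one hydrogen and a furan ring, joined through the ring carbon next to the oxygen. C6 is one of the two methyl carbons of the isopropyl group, and H6 is one of its hydrogens. The reaction as drawn is `C[CH:7]([CH3:6])[S@+:8](C)[CH-:2]c1ccco1>>C[CH:7]=[CH2:6].C[S:8][CH2:2]c1ccco1`. Reading one side against the other, H6-C2 forms, H6-C6 breaks, C7-S8 breaks and C6-C7 rises to a double bond. The products are an alkene containing C6 and C7, and a sulfide in which S8 keeps its methyl group and C2. As drawn, from left to right, this step is an alpha',beta elimination of a free sulfonium ylide over five centres, the ylide carbon taking the beta hydrogen, giving an alkene and a sulfide.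

The saddle point and the minima on both sides were optimised at B3LYP-D3(BJ)/def2-SVP, and each further level here is a single point on those structures. How high is the barrier at the level of the optimisation? What follows is electronic energy at B3LYP-D3(BJ)/def2-SVP in the gas phase, with each barrier counted from the reactant at its lowest located minimum, wherever nothing else is named. The calculation gives a 15.0 kcal/mol barrier in electronic energy above the reactant at its lowest located minimum at B3LYP-D3(BJ)/def2-SVP in the gas phase. The two sides of the step are separated by a reaction energy that comes to -18.0 kcal/mol in electronic energy between the separate, relaxed molecules of the two sides at B3LYP-D3(BJ)/def2-SVP in the gas phase.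

What does a second basis set give with the same functional? This single point yields a 15.7 kcal/mol barrier in electronic energy above the reactant at its lowest located minimum at B3LYP-D3(BJ)/6-31G(d)//B3LYP-D3(BJ)/def2-SVP in the gas phase. For the two sides it yields a reaction energy that comes to -20.5 kcal/mol in electronic energy between the separate, relaxed molecules of the two sides at B3LYP-D3(BJ)/6-31G(d)//B3LYP-D3(BJ)/def2-SVP in the gas phase. With B3LYP-D3(BJ)/def2-SVP as the reference, B3LYP-D3(BJ)/6-31G(d)//B3LYP-D3(BJ)/def2-SVP moves the barrier, counted from the reactant at its lowest located minimum, by no more than 0.7 kcal/mol, in electronic energy in the gas phase: the two values count as about the same.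

The third level differs from that of the optimisation in both functional and basis set. Its single point brings a 20.5 kcal/mol barrier in electronic energy above the reactant at its lowest located minimum at PBE0-D3(BJ)/def2-TZVP//B3LYP-D3(BJ)/def2-SVP in the gas phase. The two sides stand apart by a reaction energy that comes to -12.9 kcal/mol in electronic energy between the separate, relaxed molecules of the two sides at PBE0-D3(BJ)/def2-TZVP//B3LYP-D3(BJ)/def2-SVP in the gas phase. With B3LYP-D3(BJ)/def2-SVP as the reference, PBE0-D3(BJ)/def2-TZVP//B3LYP-D3(BJ)/def2-SVP gives a barrier, counted from the reactant at its lowest located minimum, that is 5.5 kcal/mol higher, in electronic energy in the gas phase.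

The fourth level keeps the basis set of the third and takes another functional. Here the saddle point has a 24.9 kcal/mol barrier in electronic energy above the reactant at its lowest located minimum at ωB97M-V/def2-TZVP//B3LYP-D3(BJ)/def2-SVP in the gas phase. The two sides are separated by a reaction energy that comes to -18.5 kcal/mol in electronic energy between the separate, relaxed molecules of the two sides at ωB97M-V/def2-TZVP//B3LYP-D3(BJ)/def2-SVP in the gas phase. With B3LYP-D3(BJ)/def2-SVP as the reference, ωB97M-V/def2-TZVP//B3LYP-D3(BJ)/def2-SVP gives a barrier, counted from the reactant at its lowest located minimum, that is 9.9 kcal/mol higher, in electronic energy in the gas phase.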